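`C/[N:16]=[C:3]1\[O:8][CH2:15][O:1][CH2:7]1>>C[N+:16]#[C-:3].[O:1]=[CH2:7].[O:8]=[CH2:15]` is the first reaction and `[H]/[N:10]=[CH:14]\[C:5](=C)[CH2:9][NH2:11]>>[NH:11]=[CH2:9].C=[C:5]=[CH:14][NH2:10]` the second reaction of the case discussed here. Both drawings start from a single small molecule and both end in fragments. In what follows, what is read off the drawings is kept apart from what the calculations give.

The first reaction starts from `C/[N:16]=[C:3]1\[O:8][CH2:15][O:1][CH2:7]1`. The molecule is a ring of five atoms: going round it, C3, O8, C15, O1 and C7, with the two oxygen atoms separated by the methylene carbon C15. C3 is the one ring carbon without hydrogen: it carries an exocyclic double bond to N16, and N16 carries a methyl group. Within the ring, C3 is bonded to the oxygen O8 on one side and to the methylene carbon C7 on the other. Three ring bonds are cut. C3-C7 breaks, C3-O8 breaks, and O1-C15 breaks. The two ring bonds left standing are C7-O1 and C15-O8; C7-O1 rises to a double bond, and C15-O8 rises to a double bond. Each of these pairs leaves as a molecule of formaldehyde, `[O:1]=[CH2:7]` and `[O:8]=[CH2:15]`. What remains is C3 with N16 and the methyl group: methyl isocyanide, `C[N+:16]#[C-:3]`, in which N16-C3 is drawn triple, with a formal positive charge on N16 and a formal negative charge on C3. The five ring atoms are five of the six named atoms; N16 stands outside the ring, and with it the bond N16-C3. No hydrogen changes its partner: the seven bonds to hydrogen, three in the methyl group and two on each of C7 and C15, are drawn alike on both sides.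

All barriers here stand at ωB97M-V/def2-TZVP on geometries from B3LYP-D3(BJ)/def2-SVP in the gas phase; each barrier is counted from the minimum at the reactant end of the path. Temperature 298.15 K; zero-point and thermal terms from a frequency calculation at B3LYP-D3(BJ)/def2-SVP. For the first reaction, in kcal/mol: 65.4 in electronic energy, 60.7 with zero-point energy, 61.6 as an enthalpy, 59.7 as a free energy (harmonic, 1 atm), 59.6 as a free energy (low modes after Grimme, 1 M).

The second reaction starts from `[H]/[N:10]=[CH:14]\[C:5](=C)[CH2:9][NH2:11]`, an open chain. Its centre is C5, which bears three groups: a terminal methylene group by a double bond, the imine carbon C14, and the methylene carbon C9. C14 carries one hydrogen and a double bond to N10, which has one hydrogen of its own. C9 carries the primary amino group, N11 with two hydrogens, one of them H11. Two bonds break and one forms. N11-H11 breaks, N10-H11 forms, and C9-C5 breaks. Along the atoms between, C9-N11 rises to a double bond, C5-C14 rises to a double bond, and C14-N10 drops to a single bond. The six reacting atoms N10, C14, C5, C9, N11 and H11 form a ring of six at the saddle point. The products are methanimine, `[NH:11]=[CH2:9]`, and `C=[C:5]=[CH:14][NH2:10]`, an allene in which C5 holds two cumulated double bonds and C14 carries a primary amino group made of N10, its original hydrogen and H11. The terminal methylene group on C5 is carried through untouched. Of the eight bonds to hydrogen in the starting chain, one is exchanged for a new one.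

The second reaction's barrier in kcal/mol: electronic energy 64.7; with zero-point energy 59.9; enthalpy 59.7; free energy (harmonic, 1 atm) 60.1; free energy (low modes after Grimme, 1 M) 60.0. From 1 atm to 1 M neither free-energy barrier moves: in each reaction one species becomes one saddle point. The low modes' treatment after Grimme moves the first reaction's barrier by about 0.0 and the second's by about -0.1 kcal/mol in the last step, apart from the standard state.

On the drawings the two cases share several features. Each starts from one molecule with an imine double bond from carbon to nitrogen. Each cuts a carbon-carbon bond next to an unsaturated carbon. Each releases a small fragment with a new double bond from carbon to a heteroatom: formaldehyde in the first reaction, methanimine in the second reaction. They part in much else. The first reaction opens a ring and gives three fragments; the second reaction cuts a chain and gives two. The heteroatoms are oxygen and nitrogen in the first reaction and nitrogen alone in the second reaction. The imine nitrogen ends in an isocyanide with formal charges in the first reaction and in a neutral amino group in the second reaction. The ring of changing bonds counts five atoms, all of them carbon or oxygen, in the first reaction, and six atoms, one of them hydrogen, in the second reaction.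

Read off the drawings side by side, in the second reaction a hydrogen is among the atoms whose bonds form or break, in the first reaction none is; both start from one molecule and end as more than one. For the fragmentation of the dioxolane ring, the first reaction's zero-point step, -4.7 kcal/mol, lies below the first tenth of the 206 reactions from one molecule with no hydrogen among the atoms whose bonds form or break, whose changing bonds close a ring of five: median -2.5, first and last tenth -4.4 and -0.4 kcal/mol. The transfer of H11 from N11 to N10 has its own family, and among the 276 reactions from one molecule, where a hydrogen goes from nitrogen to nitrogen, the zero-point step has a median of -3.5 and its first and last tenth at -4.4 and -2.5 kcal/mol: the second reaction's, -4.8 kcal/mol, lies below the first. In the calculation, adding zero-point energy moves the first reaction's barrier by -4.7 and the second's by -4.8 kcal/mol: about the same step in both. Counting bonds to hydrogen off the drawings gives seven in the ring compound and eight in the amino imine; the first reaction has seven modes above 2,500 cm-1 in the reactant and seven at the saddle point; the second has eight and seven; in both the first count equals the number of bonds to hydrogen atoms. N11-H11 breaks and N10-H11 forms in the second reaction, and the modes above 2,500 cm-1 move the first reaction's barrier by -0.6 and the second's by -5.0 kcal/mol: the second reaction's part is the lower by 4.4 kcal/mol; all other modes together move the first's by -4.1 and the second's by +0.2 kcal/mol. For pairs of reactions chosen on the contrast of a hydrogen taking part or staying out, in 78 of 100 pairs of this kind the zero-point step is the lower where a hydrogen is among the atoms whose bonds form or break; in this pair the two steps are about the same. Ring and chain can then be placed beside each other: the two barriers lie within 1.0 kcal/mol of each other at both ends of the series, in electronic energy and in free energy (low modes after Grimme, 1 M).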